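Which bonds have to be made and broken in `Cc1ccc(/[CH:7]=[CH:1]/[CH:2]=[CH:9]\[CH:6]=[CH2:8])cc1>>Cc1ccc([C@H:7]2[CH2:8][CH:6]=[CH:9][CH:2]=[CH:1]2)cc1`? One new bond, C8-C7, has to form between the two ends of a carbon chain, and no bond breaks outright. The other five changes are changes of bond order.

The step drawn here, read from left to right, is a 6 pi electrocyclic ring closure.

What is the reactant? It is an open triene of six chain carbons, running C7, C1, C2, C9, C6, C8. Its three double bonds are C1-C7, C9-C2 and C8-C6, and the chain carbons between them are joined by the single bonds C2-C1 and C6-C9.

What sits at the reacting atoms? C7 bears one hydrogen and a para-methylphenyl group, whose benzene ring stands outside every bond change. C8 is a methylene end with two hydrogens. C1, C2, C9 and C6 bear one hydrogen each. As drawn, the double bond C1-C7 is trans, with the para-methylphenyl group and C2 on opposite sides. The double bond C9-C2 is cis, with C1 and C6 on the same side.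

How do the orders change along the chain? C1-C7 drops to a single bond, C9-C2 drops to a single bond, and C8-C6 drops to a single bond. C2-C1 rises to a double bond, and C6-C9 rises to a double bond.

What is new in the product? It is a cyclohexadiene: C8-C7 closes a six-membered carbon ring. C7 is now a stereocentre, drawn as one configuration, bearing the para-methylphenyl group, one hydrogen and two ring bonds, and C8 is a ring methylene.

Electronic energies in the gas phase, barriers from the reactant at its lowest located minimum; both levels on geometries from B3LYP-D3(BJ)/def2-SVP.

This step's barrier reads 28.3 kcal/mol at B3LYP-D3(BJ)/def2-SVP and 28.8 kcal/mol at B3LYP-D3(BJ)/def2-TZVP, a move by +0.5 kcal/mol. Eight of ten of the 171 steps of its class computed alike show a move between +0.1 kcal/mol and +1.0 kcal/mol, with a median of +0.6 kcal/mol: this step lies inside that span. What to allow for on a next step of this class computed alike: 0.5 kcal/mol around the barrier at B3LYP-D3(BJ)/def2-SVP with the class's median added, as in eight of ten or more of these steps. For this step too the sum came within the allowance: 28.9 kcal/mol, 0.1 kcal/mol from its barrier at B3LYP-D3(BJ)/def2-TZVP; without the median added the miss is 0.5 kcal/mol; this step is one of the 171 steps counted.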